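`COC(=O)C[N:8]=[N+:3]=[N-:5].CCS(=O)(=O)[C:7]#[N:2]`

N8-C7 and N5-N2 are the bonds to be made in `COC(=O)C[N:8]=[N+:3]=[N-:5].CCS(=O)(=O)[C:7]#[N:2]>>CCS(=O)(=O)[c:7]1[n:8](CC(=O)OC)[n:3][n:5][n:2]1`, and the drawing marks none to be broken.

The step drawn here, read from left to right, is a 1,3-dipolar cycloaddition of an organic azide to a cyano group.

What are the two molecules? The azide `COC(=O)C[N:8]=[N+:3]=[N-:5]` is a methyl ester whose methylene carbon carries a chain of three nitrogens. N8 stands on that methylene carbon, N3 in the middle of the chain bears the positive formal charge, and N5 at the end bears the negative one. The other molecule, `CCS(=O)(=O)[C:7]#[N:2]`, has its cyano group on sulfur. C7 is triple-bonded to N2 and single-bonded to the sulfur of an ethylsulfonyl group, where two oxygens and an ethyl group complete the sulfur.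

Which atom of the azide meets which atom of the cyano group? The substituted nitrogen N8 bonds to the carbon C7, and the terminal nitrogen N5 bonds to the nitrogen N2. C7-N2 is a triple bond in the cyano group and a bond of the ring in the product.

What is new in the product `CCS(=O)(=O)[c:7]1[n:2][n:5][n:3][n:8]1CC(=O)OC`? It has a five-membered ring of one carbon and four nitrogens, and it carries no formal charges. C7 now bears the ethylsulfonyl group, N2 and N8; N8 bears the methylene carbon of the ester; N5 stands between N3 and N2.

In this class two molecules meet at the saddle point; its barriers here are measured from the separated molecules, at B3LYP-D3(BJ)/def2-SVP, gas phase, on that level's own geometries and harmonic frequencies. No vibration is ever at rest; what all of them keep at absolute zero is the zero-point energy, and its change enters the barrier. This step's barrier: 4.0 kcal/mol in electronic energy, 5.1 kcal/mol with zero-point energy; the correction is +1.1 kcal/mol. The corrections of 31 counted steps of the class have a median of +0.9 kcal/mol; four fifths lie from +0.7 kcal/mol to +1.1 kcal/mol; the step told here lies at the upper end of that range. Once 0.9 kcal/mol was added, the electronic barrier came within the margin, 0.2 kcal/mol, of the barrier with zero-point energy in at least four of five counted steps; estimate a further step likewise. This step's own sum, 4.9 kcal/mol, misses the computed 5.1 kcal/mol by 0.2 kcal/mol: inside the margin. B3LYP-D3(BJ)/def2-SVP puts this step's electronic barrier too low: on the same geometries ωB97M-V/def2-TZVP gives 12.9 kcal/mol.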